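`C/[CH:4]=[CH:5]/[CH2:2][B-:7](F)(F)[N+:8](C1OCCO1)=[CH2:6]`

Both reactions use the same working parts. A boron, B7, carries two fluorines and the methylene C2. C2 is joined to the alkene carbon C5, and C4, the other alkene carbon, carries a methyl. B7 is also bonded to a nitrogen, N8, which is doubly bonded to the methylene C6. One member's reaction is drawn as `C/[CH:4]=[CH:5]/[CH2:2][B-:7](F)(F)[N+:8](C1OCCO1)=[CH2:6]>>C[C@H:4]([CH2:6][N:8](C1OCCO1)[B:7](F)F)[CH:5]=[CH2:2]`. C4-C6 forms and C2-B7 breaks in the same step.

The one swap is the group on N8. The 1,3-dioxolan-2-yl member has a five-membered ring with two oxygens there, joined through the carbon between them. The cyclopropyl member, `[CH2:6]=[N+:8](C1CC1)[B-:7](F)(F)[CH2:2]/[CH:5]=[CH:4]/C`, has a three-membered carbon ring. The group sits one atom away from C6, where the new bond forms, and from B7, where the old one breaks.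

What does the swap do to the barrier? Does it show up at the forming bond, at the breaking bond, or at both?

Barriers need a common yardstick: unless something else is named, an energy here is an electronic energy at ωB97M-V/def2-TZVP on geometries from B3LYP-D3(BJ)/def2-SVP in the gas phase and a barrier is counted from the reactant at its lowest located minimum. Setting the two reactions side by side, going from the cyclopropyl member to the 1,3-dioxolan-2-yl member lowers the barrier in electronic energy above the reactant at its lowest located minimum at ωB97M-V/def2-TZVP//B3LYP-D3(BJ)/def2-SVP in the gas phase by 1.3 kcal/mol, from 15.4 kcal/mol to 14.1 kcal/mol.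

Now the two saddle points. In each, the reacting atoms form a ring of six atoms, in a boat. Start with the forming bond, C4-C6, the one that reaches C6 next to the swapped group. The optimised structures show 2.10 Å for C4-C6 and 1.92 Å for C2-B7 at the transition state of the cyclopropyl member, against 2.09 Å for C4-C6 and 1.88 Å for C2-B7 at the transition state of the 1,3-dioxolan-2-yl member.

How far have the bonds come, and how evenly? Here the bond orders are of Wiberg's kind, in the IAO basis, at B3LYP-D3(BJ)/def2-SVP. On these questions, the two members are about the same in the C4-C6 distance, the mean share of their change in bond order that the two forming and breaking bonds have made and the synchronicity, all at the transition state.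

Then the breaking bond, on the boron next to N8: C2-B7 at the transition state of the 1,3-dioxolan-2-yl member, 1.88 Å, is shorter than that bond at the transition state of the cyclopropyl member, 1.92 Å. And where does each saddle point sit along its path? In the calculation, the transition state is central in both members.

Where does the step end? In the product of the 1,3-dioxolan-2-yl member, `[CH2:2]=[CH:5][C@H:4](C)[CH2:6][N:8]([B:7](F)F)C1OCCO1`, C5-C2 rises to a double bond, C4-C5 and C6-N8 drop to single bonds, and boron is drawn neutral. On the energy of the whole step, the reaction energy in electronic energy between the reactant and the product, each at its lowest located minimum at ωB97M-V/def2-TZVP//B3LYP-D3(BJ)/def2-SVP in the gas phase for the 1,3-dioxolan-2-yl member, -28.7 kcal/mol, is lower than that for the cyclopropyl member, -27.4 kcal/mol.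

One last look at the two barriers: the barrier in electronic energy above the reactant at its lowest located minimum at B3LYP-D3(BJ)/def2-SVP in the gas phase for the 1,3-dioxolan-2-yl member, 10.1 kcal/mol, is lower than that for the cyclopropyl member, 11.8 kcal/mol.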